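`COC(OC)[C:3]1=[CH:5][C@H:7](C)[S:4](=O)(=O)[CH2:8]1`

Before anything is claimed, what do the structures show for certain? The five-membered ring contains C3, C5, C7, S4 and C8. Two methoxy groups share one carbon, and that carbon hangs on C3. C3 is doubly bonded to C5, which carries one hydrogen. C7 stands next to C5, bears a methyl group and one hydrogen, and is a stereocentre. C8 is a methylene between C3 and S4. S4 is the only ring atom that is not carbon: it bears two oxygens by double bonds and is joined to both C7 and C8. So the groups beyond hydrogen sit on C3 and C7, while C5 and C8 carry hydrogens only.

The reaction as drawn is `COC(OC)[C:3]1=[CH:5][C@H:7](C)[S:4](=O)(=O)[CH2:8]1>>COC(OC)[C:3](/[CH:5]=[CH:7]\C)=[CH2:8].O=[S:4]=O`.

The step drawn here, read from left to right, is a cheletropic loss of sulfur dioxide from a 3-sulfolene to a diene.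

Which bonds must change can be read from the two sides of that arrow. C7-S4 breaks and C8-S4 breaks. Sulfur dioxide leaves with S4. C7-C5 rises to a double bond, C3-C8 rises to a double bond, and C5-C3 drops to a single bond. The methyl group on C7 and the carbon with the two methoxy groups on C3 stay with the four-carbon chain. The drawing holds no energy and no length. How far these changes have gone at any moment, and what they cost, has to come from elsewhere.

What could be foreseen from the structures alone? The forecaster expected a single transition state and no intermediate on the way. The forecaster reasoned that the carbon-sulfur bonds would be costly to break, and it reasoned that the diene would pay back only late. It guessed a figure for the barrier from that balance. The forecaster reasoned that the methyl-bearing C7 would take on more radical or carbanion-like character than C8. It expected C7-S4 to lengthen earlier than C8-S4 for that reason. The forecaster pictured both bonds stretched at the transition state, and it judged that this point would lie near the middle of the path.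

Each of those claims needs a number. What must be fixed before any energy means anything? The convention comes here: the level is B3LYP-D3(BJ)/def2-SVP in the gas phase and the energies are given in electronic energy, unless something else is named; a barrier is counted from the minimum at the reactant end of the path. And what is meant when a bond is said to have changed by some amount? By bond order is meant the Wiberg bond order in the IAO basis.

How high is the pass between the two ends? Here the calculation gives a 23.3 kcal/mol barrier in electronic energy above the minimum at the reactant end of the path at B3LYP-D3(BJ)/def2-SVP in the gas phase. Beside it stands a 39.2 kcal/mol barrier in electronic energy above the minimum at the reactant end of the path at ωB97M-V/def2-TZVP//B3LYP-D3(BJ)/def2-SVP in the gas phase. The blind forecast of 32.0 kcal/mol for the barrier in electronic energy above the minimum at the reactant end of the path at B3LYP-D3(BJ)/def2-SVP in the gas phase came out 8.7 kcal/mol too high.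

Where along the path does the top lie? The transition state comes at 53% of the stretch of the path in which the bonds change. At the transition state the eye goes to the two bonds to S4: 53% into the stretch of the path in which the bonds change, the electronic energy at B3LYP-D3(BJ)/def2-SVP in the gas phase stands at 23.3 kcal/mol above the minimum at the reactant end of the path; C7-S4 is 2.42 Å long (bond order 0.29), C8-S4 is 2.33 Å long (0.34). Regarding the place of this point on the path, the blind forecast that the transition state would be central holds: judged by how far the bond changes have come, the transition state is central.

Do the two carbon-sulfur bonds break together or one after the other? C7-S4 is half changed at 44% of the stretch of the path in which the bonds change, and C8-S4 is half changed at 49% of that stretch. The blind forecast that C7-S4 would change before C8-S4 along the path stays open: the calculation does not settle it.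

A single point tells of a single moment. The next place to look lies further on, toward the close of the stretch in which the bonds change. How much of C7-S4 and C8-S4 remains there? The calculation finds that 97% into the stretch of the path in which the bonds change, the electronic energy at B3LYP-D3(BJ)/def2-SVP in the gas phase stands at 14.4 kcal/mol above the minimum at the reactant end of the path; C7-S4 is 2.83 Å long (bond order 0.06), C8-S4 is 2.75 Å long (0.08). The point at 97% of that stretch is not the path's end: its energy stands 10.5 kcal/mol above the minimum at the product end of the path. Last comes a reaction energy in electronic energy between the minima at the two ends of the path at B3LYP-D3(BJ)/def2-SVP in the gas phase that comes to 3.9 kcal/mol. The blind forecast that the path would run in one stage holds: the path runs in one stage. B3LYP-D3(BJ)/def2-SVP puts this step's reaction energy too low: on the same geometries ωB97M-V/def2-TZVP gives +17.0 kcal/mol.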